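`COC(=O)c1cc[c:1]([O:8][C:7](SC)=[S:3])cc1`

C1-S3 has to be made and C1-O8 has to be broken in `COC(=O)c1cc[c:1]([O:8][C:7](SC)=[S:3])cc1>>COC(=O)c1cc[c:1]([S:3][C:7](SC)=[O:8])cc1`.

The step drawn here, read from left to right, is a 1,3 shift of an aryl group from oxygen to sulfur in O-aryl thiono compounds.

What is the molecule on the left? It is built on a benzene ring with two groups para to each other: a methyl ester group on one ring carbon and the oxygen O8 on the ring carbon C1. O8 links C1 to C7. C7 has a double bond to the sulfur S3 and a single bond to a second sulfur, which bears a methyl group. The molecule is a dithiocarbonate whose aryl group is held through oxygen.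

What is the molecule on the right? It is an isomer of the left one, and again a dithiocarbonate, now with its aryl group held through sulfur. S3 links C1 to C7, and C7 has a double bond to O8. Both sulfur atoms on C7 are joined to it by single bonds, which makes C7 a carbonyl carbon.

Which bonds differ between the two sides? One bond forms and one breaks: C1-S3 is the new bond, and C1-O8 is lost. Between the same atoms, O8-C7 rises to a double bond and C7-S3 drops to a single bond.

What sits at the reacting atoms? C1 is a ring carbon whose two ring neighbours each bear a hydrogen. On the left S3 is bonded to C7 alone, and on the right O8 is bonded to C7 alone.

One set of geometries, optimised at B3LYP-D3(BJ)/def2-SVP, serves both levels; all energies are electronic energies in the gas phase; by reaction energy is meant the difference between the reactant and the product, each at its lowest located minimum.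

For this step the calculation gives a reaction energy of -13.1 kcal/mol at B3LYP-D3(BJ)/def2-SVP and of -15.4 kcal/mol at B3LYP-D3(BJ)/def2-TZVP; the shift is -2.3 kcal/mol.

Among the 253 steps counted for this class, the median shift is -2.4 kcal/mol and eight of ten fall between -2.9 kcal/mol and -2.2 kcal/mol; among those counted, this step lies inside that span.

As to a further step of the class, take 2.4 kcal/mol off the value at B3LYP-D3(BJ)/def2-SVP, and the result estimates that step's reaction energy at B3LYP-D3(BJ)/def2-TZVP, give or take 0.5 kcal/mol (how far that span reaches from its median); that margin is on the change of level alone.

Applied to this step, the rule turns -13.1 kcal/mol into -15.5 kcal/mol (less 2.4 kcal/mol); the calculation at B3LYP-D3(BJ)/def2-TZVP has -15.4 kcal/mol, a gap of 0.1 kcal/mol, inside the margin; without the median shift the two values lie 2.3 kcal/mol apart.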